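The alkene `C/[CH:4]=[CH:6]/C` carries one methyl group and one hydrogen on each of its two reacting carbons, C4 and C6, so the two ends of the double bond look alike. The other reactant, `O=[CH:5][NH:9]O`, is where the difference lies. C5 is a formyl carbon, double-bonded to oxygen and bearing a hydrogen. N9, bonded to C5, carries a hydrogen and a hydroxyl group. With labels the whole change reads `C/[CH:4]=[CH:6]/C.O=[CH:5][NH:9]O>>C[CH:4]([CH:6](C)[CH:5]=O)[NH:9]O`.

Setting reactants beside product `C[CH:6]([CH:5]=O)[CH:4](C)[NH:9]O`, the bookkeeping is short. C6-C5 forms, which puts the formyl group on one alkene carbon. C4-N9 forms, which puts the nitrogen with its hydroxyl group on the neighbouring carbon. N9-C5 breaks. C6-C4 drops to a single bond. The alkene is in effect slotted into the bond between formyl carbon and nitrogen, and the four reacting atoms C4, C6, C5 and N9 make up a four-membered ring at the saddle point.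

That leaves practical questions. How close have the two partners come at the saddle point, and how stretched is the bond that has to give? The calculated geometry shows 1.82 Å for C6-C5 and 2.08 Å for C4-N9 and 1.54 Å for N9-C5 at the transition state.

Distances to carbon and to nitrogen are awkward to hold against each other, and bond orders serve here; bond orders are Wiberg bond orders in the IAO basis and charges are IAO charges, at B3LYP-D3(BJ)/def2-SVP on the data set's geometries. Which of the two new bonds has come further? On that point, C6-C5 is further along than C4-N9 at the transition state, and in numbers the bond order of C4-N9 at the transition state, 0.34, is smaller than that of C6-C5, 0.57. How does the breaking bond stand beside the new bond to nitrogen? Here at the transition state, N9-C5 and C4-N9 are about equally far along. What remains of the alkene double bond? The calculation gives C6-C4 with a bond order of 1.25 at the transition state. Does the saddle point look like the reactants or like the product? Averaged over the ring, the three forming and breaking bonds have made 42% of their change in bond order on average at the transition state, and the transition state is central.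

With unequal new bonds, where does the charge sit in the ring? The calculation puts a charge of 0.07 e on C4 at the transition state and a charge of -0.19 e on C6.

Now the cost, with one convention for what comes next: unless something else is named, an energy here is an electronic energy at B3LYP-D3/TZVP in the gas phase, and a barrier is counted from the separate reactants, each as the data set optimised it on its own. The energies are the RGD1 data set's own, at B3LYP-D3/TZVP; the set assigned the saddle point to this reaction with a trained classifier and reports no path followed from it at a DFT level; bond orders and charges are ours, at B3LYP-D3(BJ)/def2-SVP on the data set's geometries. How high is the climb? The calculation gives a barrier of 42.2 kcal/mol in electronic energy at B3LYP-D3/TZVP in the gas phase (above the separate reactants, each as the data set optimised it on its own). How do the two sides compare? The calculation gives a reaction energy of -8.1 kcal/mol in electronic energy at B3LYP-D3/TZVP in the gas phase (between the molecules of the two sides, each as the data set optimised it on its own). For the way back, the calculation gives a reverse barrier of 50.3 kcal/mol in electronic energy at B3LYP-D3/TZVP in the gas phase (above the product as the data set optimised it on its own).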